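What could the forecaster see? It had the structures, the bonds that change, the level, the medium and the question, and it saw no number of the calculation.

The reaction as drawn is `C[N-:8][N+:1]#[C:6]c1ccc(F)cc1.c1csc([C:4]#[CH:7])c1>>C[n:8]1[n:1][c:6](-c2ccc(F)cc2)[c:4](-c2cccs2)[cH:7]1`. The step drawn here, read from left to right, is a 1,3-dipolar cycloaddition of a nitrile imine to an alkyne. Partner A is `C[N-:8][N+:1]#[C:6]c1ccc(F)cc1`, which bears N1, C6 and N8, and partner B is `[CH:7]#[C:4]c1cccs1`, which bears C4 and C7. In the dipole, N8 carries the methyl group, N1 stands in the middle and C6 carries the fluorophenyl ring. In the alkyne, C4 carries the thienyl ring and C7 carries the terminal hydrogen. Two bonds form, C6-C4 and N8-C7, and the product has a ring of five atoms: N8, N1, C6, C4 and C7.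

What should the transition state look like? From the structures one would expect C6-C4 to be the longer and less developed of the two new bonds, since it should join two carbons that each bear a ring. The forecaster expected N8-C7 to be somewhat shorter, since it should unite the methyl-bearing nitrogen with the terminal alkyne carbon. The forecaster reasoned that both aryl groups should be conjugated with their reacting atoms. It expected both forming distances to stay long for that reason. It concluded that the transition state should be early, with long bonds and an exothermic reaction behind it.

How high should the barrier be? The forecaster assumed a low distortion cost for the dipole. It reasoned that the fluorophenyl group should lower the dipole's orbitals slightly and that the thienyl group should raise the alkyne's donor orbital. It judged this pairing to be well matched. It concluded that the barrier should be moderate.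

How long are the forming bonds in the calculated transition state? The optimised structure has a C6-C4 distance of 2.47 Å at the transition state. The forecast of 2.45 Å for C6-C4 came out 0.02 Å too short, which counts as a hit. At the other end of the dipole it has an N8-C7 distance of 2.25 Å. The forecast of 2.25 Å for N8-C7 came out exactly right, which counts as a hit. For scale, the path ends with a C6-C4 distance of 1.44 Å at the product end of the path and an N8-C7 distance of 1.36 Å.

How far have the bonds come at that point? Charges are IAO charges and bond orders are Wiberg bond orders in the IAO basis, at B3LYP-D3(BJ)/def2-SVP. The bond order of C6-C4 at the transition state, 0.17, is smaller than that of N8-C7, 0.24. Within the partners, the structure shows a bond order of 1.44 for N1-N8 at the transition state, a bond order of 2.06 for C6-N1 and a bond order of 2.55 for C4-C7. C6-C4 stands at 14% of its change in bond order, and N8-C7 stands at 18% of its change in bond order. On average the two forming bonds stand at 16% of their change in bond order. The blind forecast that the transition state would be early holds: the transition state is early. The path has a single stage.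

How much charge has moved between the partners at the saddle point? Partner A has given up 0.10 e of charge at the transition state, and partner B has taken up 0.10 e of charge at the transition state.

What do the frontier orbitals look like? Partner A has the HOMO of partner A at -5.9 eV at B3LYP-D3(BJ)/def2-SVP and the LUMO of partner A at -1.5 eV at B3LYP-D3(BJ)/def2-SVP. Partner B has the HOMO of partner B at -6.3 eV at B3LYP-D3(BJ)/def2-SVP and the LUMO of partner B at -1.3 eV at B3LYP-D3(BJ)/def2-SVP. The gap from the HOMO of partner A to the LUMO of partner B at B3LYP-D3(BJ)/def2-SVP, 4.7 eV, and the gap from the HOMO of partner B to the LUMO of partner A at B3LYP-D3(BJ)/def2-SVP, 4.8 eV, are about the same.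

Which energies belong to this step? What follows is electronic energy at ωB97M-V/def2-TZVP on geometries from B3LYP-D3(BJ)/def2-SVP in the gas phase wherever nothing else is named, with each barrier counted from the separated molecules. Each partner pays for its reshaping: the electronic distortion energy of partner B at B3LYP-D3(BJ)/def2-SVP in the gas phase, 5.8 kcal/mol, is smaller than that of partner A, 9.8 kcal/mol. Against that cost stands an electronic interaction energy of -14.1 kcal/mol between the two distorted partners at the transition state at B3LYP-D3(BJ)/def2-SVP in the gas phase. The whole step comes with a reaction energy in electronic energy between the separate, relaxed molecules of the two sides at ωB97M-V/def2-TZVP//B3LYP-D3(BJ)/def2-SVP in the gas phase that comes to -113.6 kcal/mol.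

How high is the barrier? The calculation gives a barrier in electronic energy above the separated molecules at ωB97M-V/def2-TZVP//B3LYP-D3(BJ)/def2-SVP in the gas phase that comes to 5.5 kcal/mol. The blind forecast of 11.0 kcal/mol for the barrier in electronic energy above the separated molecules at ωB97M-V/def2-TZVP//B3LYP-D3(BJ)/def2-SVP in the gas phase came out 5.5 kcal/mol too high.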